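I start with the drawing. Here is the step: `CC(C)(C)[C:3]#[N+:4][CH-:2]/[C:1](C)=[N:7]/C>>CC(C)(C)[c:3]1[n:7](C)[c:1](C)[cH:2][n:4]1`. On the left, C3 carries a tert-butyl group and is triply bonded to N4, which bears the positive charge. N4 is joined to C2, which holds one hydrogen and the negative charge. C2 is joined to C1, which carries a methyl group and is double-bonded to N7. N7 carries a methyl group of its own. One new bond must form, and I can name it: C3-N7. That bond closes a ring of five atoms: C3, N7, C1, C2 and N4. C1-N7 drops to a single bond. C2-C1 rises to a double bond. C3-N4 drops from a triple to a double bond. The product as drawn carries no formal charges.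

As drawn, from left to right, this step is a ring closure of a C-imidoyl nitrile ylide to an imidazole.

Now I fix the ground I stand on. The saddle point and the minima on both sides were optimised at B3LYP-D3(BJ)/def2-SVP. Every other level I name is a single point on those geometries. Two questions are open. How high is the barrier at each level? How far does that number differ from level to level?

I need an energy now. Energies are given in electronic energy at B3LYP-D3(BJ)/def2-SVP in the gas phase, unless something else is named, and a barrier is counted from the reactant at its lowest located minimum. I begin at the level of the geometry, with a barrier of 1.1 kcal/mol in electronic energy above the reactant at its lowest located minimum at B3LYP-D3(BJ)/def2-SVP in the gas phase. I change the basis set next, and the calculation gives a barrier of 1.2 kcal/mol in electronic energy above the reactant at its lowest located minimum at B3LYP-D3(BJ)/def2-TZVP//B3LYP-D3(BJ)/def2-SVP in the gas phase. Then I move to another functional on that basis set and write down a barrier of 1.2 kcal/mol in electronic energy above the reactant at its lowest located minimum at PBE0-D3(BJ)/def2-TZVP//B3LYP-D3(BJ)/def2-SVP in the gas phase. A third functional brings a barrier of 0.5 kcal/mol in electronic energy above the reactant at its lowest located minimum at ωB97M-V/def2-TZVP//B3LYP-D3(BJ)/def2-SVP in the gas phase. One functional remains, with two basis sets. The first of the pair comes out as a barrier of 0.9 kcal/mol in electronic energy above the reactant at its lowest located minimum at ωB97X-D/def2-SVP//B3LYP-D3(BJ)/def2-SVP in the gas phase. The second comes out as a barrier of 0.8 kcal/mol in electronic energy above the reactant at its lowest located minimum at ωB97X-D/6-311+G(d,p)//B3LYP-D3(BJ)/def2-SVP in the gas phase.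

Now the whole step, from one relaxed end to the other. What does each level give for it? I keep the same order and begin with a reaction energy of -57.6 kcal/mol in electronic energy between the separate, relaxed molecules of the two sides at B3LYP-D3(BJ)/def2-SVP in the gas phase. Next in line stands a reaction energy of -54.1 kcal/mol in electronic energy between the separate, relaxed molecules of the two sides at B3LYP-D3(BJ)/def2-TZVP//B3LYP-D3(BJ)/def2-SVP in the gas phase. After it I note a reaction energy of -62.2 kcal/mol in electronic energy between the separate, relaxed molecules of the two sides at PBE0-D3(BJ)/def2-TZVP//B3LYP-D3(BJ)/def2-SVP in the gas phase. The third functional brings a reaction energy of -63.8 kcal/mol in electronic energy between the separate, relaxed molecules of the two sides at ωB97M-V/def2-TZVP//B3LYP-D3(BJ)/def2-SVP in the gas phase. The last pair opens with a reaction energy of -66.3 kcal/mol in electronic energy between the separate, relaxed molecules of the two sides at ωB97X-D/def2-SVP//B3LYP-D3(BJ)/def2-SVP in the gas phase. It closes with a reaction energy of -63.3 kcal/mol in electronic energy between the separate, relaxed molecules of the two sides at ωB97X-D/6-311+G(d,p)//B3LYP-D3(BJ)/def2-SVP in the gas phase.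

Back to the saddle point. I now set each barrier against the level of the geometry, one at a time, in the order I have used so far. I take the change of basis set to begin with. In electronic energy in the gas phase, the change from B3LYP-D3(BJ)/def2-SVP to B3LYP-D3(BJ)/def2-TZVP//B3LYP-D3(BJ)/def2-SVP moves the barrier, counted from the reactant at its lowest located minimum, by 0.1 kcal/mol, which counts as about the same. I go on to the second functional. In electronic energy in the gas phase, the change from B3LYP-D3(BJ)/def2-SVP to PBE0-D3(BJ)/def2-TZVP//B3LYP-D3(BJ)/def2-SVP moves the barrier, counted from the reactant at its lowest located minimum, by 0.1 kcal/mol, which counts as about the same. The third functional is next. In electronic energy in the gas phase, the change from B3LYP-D3(BJ)/def2-SVP to ωB97M-V/def2-TZVP//B3LYP-D3(BJ)/def2-SVP moves the barrier, counted from the reactant at its lowest located minimum, by 0.6 kcal/mol, which counts as about the same. Two entries are left, and I take the smaller basis set of that pair now. In electronic energy in the gas phase, the change from B3LYP-D3(BJ)/def2-SVP to ωB97X-D/def2-SVP//B3LYP-D3(BJ)/def2-SVP moves the barrier, counted from the reactant at its lowest located minimum, by 0.2 kcal/mol, which counts as about the same. One entry remains. In electronic energy in the gas phase, the change from B3LYP-D3(BJ)/def2-SVP to ωB97X-D/6-311+G(d,p)//B3LYP-D3(BJ)/def2-SVP moves the barrier, counted from the reactant at its lowest located minimum, by 0.3 kcal/mol, which counts as about the same.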